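The reactant is a four-membered cyclic amide that carries a methyl group on the ring carbon next to nitrogen; the products are an imine of acetaldehyde and ketene: `C[C@@H:1]1[NH:4][C:8](=O)[CH2:3]1>>[H]/[N:4]=[CH:1]\C.O=[C:8]=[CH2:3]`. Two ring bonds break, C1-C3 and N4-C8, and the reacting atoms form a ring of four atoms at the transition state. In the calculation the product end of the path is one complex in which the product molecules lie side by side.

In the order reactant end of the path, transition state, product end, the bonds that change have these Wiberg orders (IAO basis, at B3LYP-D3(BJ)/def2-SVP): C1-C3 0.98, 0.30, 0.00; N4-C8 1.19, 0.69, 0.00; C3-C8 0.93, 1.37, 1.77; C1-N4 0.97, 1.30, 1.98. C1-C3 joins the methyl-bearing ring carbon to the ring methylene group, and N4-C8 is the amide bond between the ring nitrogen and the carbonyl carbon; by the computed orders, at the transition state C1-C3, which breaks, has gone through 69% of its change in bond order, the most among the bonds that form or break, and N4-C8, which breaks, through 42%, the least.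

The IAO charges on the labelled atoms, at B3LYP-D3(BJ)/def2-SVP, in e, again at the reactant end of the path, the transition state and the product end: C3 -0.31, -0.45, -0.53; C8 0.43, 0.40, 0.43; N4 -0.36, -0.39, -0.42; C1 0.02, 0.12, 0.07. C3 is the methylene carbon beside the carbonyl group in the ring and the terminal carbon of ketene in the product; among the labelled atoms C3 has become more negative by 0.14 e on the way to the transition state, more than any other. C1 is the ring carbon that bears the methyl group and is bonded to the nitrogen, and it is the imine carbon in the product; the largest shift toward positive charge among the labelled atoms on the way to the transition state is C1's: 0.10 e. Most of the shift in charge on the labelled atoms is done by the transition state. Reactant end of the path, transition state, product end: in that order, the sum of the Wiberg orders of the changing bonds that end at one atom: C3 (C1-C3 and C3-C8): 1.91, 1.67, 1.77, the transition state's the lowest of the three; C1 (C1-C3 and C1-N4): 1.95, 1.60, 1.98, the transition state's the lowest of the three.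

For the opening of the amide ring into imine and ketene the calculation gives a barrier of 65.9 kcal/mol in electronic energy above the minimum at the reactant end of the path at ωB97M-V/def2-TZVP//B3LYP-D3(BJ)/def2-SVP in the gas phase.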